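What does this ylide do when a hydrogen shifts, and how high is the barrier of that step?

Let us begin at the reacting atoms, with the reaction as drawn: `C[C:10]([CH3:1])=[CH:9][CH-:6][N+:7]#[C:2]c1cccc(C(F)(F)F)c1>>C[C:10](=[CH2:1])/[CH:9]=[CH:6]\[N:7]=[CH:2]\c1cccc(C(F)(F)F)c1`. The step drawn here, read from left to right, is a [1,6] shift of hydrogen from a methyl group, cis to the dipole on the far carbon of the vinyl group, to the nitrile carbon of a C-vinyl nitrile ylide, giving a 2-azatriene.

In the reactant, C1 is a methyl carbon carrying H1, and it sits on C10, which also bears a second methyl group. C10 is joined by a double bond to C9, a carbon with one hydrogen. Next along the chain stands C6, which has one hydrogen and the formal negative charge, and C6 is bonded to N7, which has the formal positive charge. N7 is joined by a triple bond to C2, the nitrile carbon, which carries a benzene ring; that ring bears a trifluoromethyl group meta to C2. Counting from C1 through C10, C9, C6 and N7, C2 is the sixth atom of the chain.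

In the step, the bond H1-C1 breaks and the bond H1-C2 forms: H1 passes from C1 to C2. C1 becomes a methylene end, as C1-C10 rises to a double bond. C10-C9 drops to a single bond, and C9-C6 rises to a double bond. The product carries no formal charge on any atom. In the product, C2 carries the former H1 and the benzene ring, and a double bond joins it to nitrogen. The product is drawn with C10 and N7 cis across C9-C6, and with C6 and the benzene ring trans across the carbon-nitrogen double bond.

Barriers are told in electronic energy, at B3LYP-D3(BJ)/def2-SVP; a barrier is counted from the reactant at its lowest located minimum; every structure stays as optimised in the gas phase; a solvent model changes the energy alone. For this step the calculation gives a barrier of 12.5 kcal/mol in the gas phase and of 13.2 kcal/mol in a conductor-like polarizable continuum model of toluene, and the shift is +0.7 kcal/mol. Among the steps counted for the class, 166 in all, the barrier shifts by a median of +0.6 kcal/mol, in eight of ten steps by +0.4 kcal/mol to +0.8 kcal/mol; this step is one of the counted; it lies within that span. Should a further step of the class come up, the barrier in the gas phase plus 0.6 kcal/mol serves as the estimate of the one in the conductor-like model of toluene, in most cases within 0.2 kcal/mol, the span's greatest distance from the median; what the margin covers is the shift's spread among the counted steps, not a model's error. This step's barrier by the rule is 12.5 kcal/mol plus 0.6 kcal/mol, which is 13.1 kcal/mol; computed in the conductor-like model of toluene, the barrier is 13.2 kcal/mol; the two lie 0.1 kcal/mol apart, inside the margin; had nothing been added, 0.7 kcal/mol would lie between the two.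

How often such an estimate holds was counted on some computed cases of the class; for further cases it may hold less often.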